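Take `[CH:8]#[N+:5][O-:3].CO[C:9]1=[CH:4]CCCC1=O>>CO[C@:9]12C(=O)CCC[C@H:4]1[CH:8]=[N:5][O:3]2`: C8-C4 and O3-C9 are the bonds that have to be made.

As drawn, from left to right, this step is a 1,3-dipolar cycloaddition of a nitrile oxide to an alkene.

The nitrile oxide `[CH:8]#[N+:5][O-:3]` is a chain of three heavy atoms: C8 carries one hydrogen and is triple-bonded to N5, N5 carries the plus charge, and O3 at the other end carries the minus charge. The alkene `CO[C:9]1=[CH:4]CCCC1=O` is a six-membered ring ketone whose double bond joins C9 and C4. C9 carries the methoxy group and is bonded to the ketone carbon, while C4 carries one hydrogen and is bonded to a ring methylene. O3 ends up on the carbon with the methoxy group, and C8 on the carbon with the hydrogen. No bond breaks in the drawing: C4-C9 drops to a single bond, and C8-N5 goes from triple to double. The charges on N5 and O3 are gone in the product `CO[C@:9]12C(=O)CCC[C@H:4]1[CH:8]=[N:5][O:3]2`, where a new ring holding C8, N5 and O3 shares C4-C9 with the old ring. C4 and C9 are each drawn there with a defined configuration.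

The level is B3LYP-D3(BJ)/def2-SVP throughout, and the kind of energy is electronic; every structure stays as optimised in the gas phase; a solvent model changes the energy alone; each barrier stands above the separated molecules.

From the gas phase to a conductor-like polarizable continuum model of toluene this step's barrier goes from 5.3 kcal/mol to 7.3 kcal/mol; the shift with the change of medium is +2.0 kcal/mol.

Across the 1,540 steps counted in this class, the shift of the barrier has +0.9 kcal/mol as its median and +0.5 kcal/mol to +1.5 kcal/mol as the span of eight in ten; this step is one of the counted; it lies above that span.

Where a further step of this class comes in, the barrier in the conductor-like model of toluene is estimated as the one in the gas phase plus 0.9 kcal/mol; that estimate has a margin of 0.6 kcal/mol, the span's greatest distance from the median; no error of a continuum model is in that margin, only the spread of the shift; more than half of the median shift is margin here (0.6 kcal/mol of 0.9 kcal/mol): the direction carries to a further step, the size much less so.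

Worked through for this step, 5.3 kcal/mol plus 0.9 kcal/mol equals 6.2 kcal/mol; the barrier computed in the conductor-like model of toluene is 7.3 kcal/mol; the two lie 1.1 kcal/mol apart, outside the margin; had nothing been added, 2.0 kcal/mol would lie between the two.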